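`N#CC[N:5]=[N+:2]=[N-:6].C[Si](C)(C)CC[C:3]#[CH:7]`

N5-C7 and N6-C3 are the two bonds that have to be made, and no bond has to break outright: `N#CC[N:5]=[N+:2]=[N-:6].C[Si](C)(C)CC[C:3]#[CH:7]>>C[Si](C)(C)CC[c:3]1[n:6][n:2][n:5](CC#N)[cH:7]1`. 

As drawn, from left to right, this step is a 1,3-dipolar cycloaddition of an azide to an alkyne.

Start with the partners. In `N#CC[N:5]=[N+:2]=[N-:6]` the three nitrogens form a chain: N5 carries the methylene group that leads to the cyano group, N2 in the centre bears the formal positive charge, and N6 at the open end bears the formal negative charge. In `[CH:7]#[C:3]CC[Si](C)(C)C` the two alkyne carbons are C3 and C7: C7 holds the hydrogen, and C3 carries a two-carbon chain that ends at the silicon with its three methyl groups.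

N5 ends up bonded to C7 and N6 to C3, so the three nitrogens and the two alkyne carbons close a ring. The drawn product `C[Si](C)(C)CC[c:3]1[cH:7][n:5](CC#N)[n:2][n:6]1` has a five-membered ring. Going round it, the atoms run C3, N6, N2, N5, C7 and back to C3. The hydrogen stays on C7, the cyanomethyl arm stays on N5, and the silyl chain stays on C3. Every atom of the two partners appears in the drawn product.

Energies and distances have to come from the calculation. For everything that comes next, the level is B3LYP-D3(BJ)/def2-SVP in the gas phase, the energies are given in electronic energy and a barrier is counted from the complex of the two partners, unless something else is named. Charges are IAO charges and bond orders are Wiberg bond orders in the IAO basis.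

With N5, N6, C3 and C7 as the atoms to watch, where along the path does the transition state lie? The transition state is reached at 30% of the stretch of the path in which the bonds change.

And how far have the bond changes come there? Judged by how far the bond changes have come at the transition state, 22% on average (under 40% early, over 60% late), the transition state is early; the per cent of the stretch says where it lies on the way, which is another measure.

How high is the climb from the complex of the two partners to that transition state? The calculation finds a barrier of 19.5 kcal/mol at B3LYP-D3(BJ)/def2-SVP in the gas phase, in electronic energy, above the complex of the two partners. Beside it stands a barrier of 23.7 kcal/mol at ωB97M-V/def2-TZVP//B3LYP-D3(BJ)/def2-SVP in the gas phase, in electronic energy, above the complex of the two partners.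

The path has a single stage.

What lengths and bond orders do N5-C7 and N6-C3 show further along? 49% into the stretch of the path in which the bonds change, the electronic energy at B3LYP-D3(BJ)/def2-SVP in the gas phase stands at 13.2 kcal/mol above the complex of the two partners; N5-C7 is 2.02 Å long (bond order 0.52), N6-C3 is 1.93 Å long (0.59).

And what do the same two bonds, N5-C7 and N6-C3, show at the close of that stretch? 100% into that stretch the energy stands at -53.8 kcal/mol; N5-C7 is 1.45 Å long (bond order 1.17), N6-C3 is 1.39 Å long (1.26).

At 100% of that stretch the path is not yet at its end: the energy there lies 14.2 kcal/mol above the minimum at the product end of the path. The step as a whole comes to a -68.0 kcal/mol reaction energy at B3LYP-D3(BJ)/def2-SVP in the gas phase, in electronic energy, between the minima at the two ends of the path.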